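Notes to self on the fork between `C=[CH:1][O:5]O` and `C[CH:4]=[CH2:9]`. Read the drawings before anything else. In the hydroperoxide partner, C1 is a vinyl carbon that carries O5, and O5 carries the hydroxyl oxygen. In propene, C4 is the alkene carbon with the methyl group and C9 is the unsubstituted methylene end. C4 and C9 are the two ends of the propene double bond.

Both channels break C1-O5 and hand the two pieces to the two propene carbons. In channel 1, C9-C1 forms and C4-O5 forms, which gives `C=[CH:1][CH2:9][C@@H:4](C)[O:5]O`, with the peroxy group on the carbon that has the methyl. In channel 2, C4-C1 forms and C9-O5 forms, which gives `C=[CH:1][CH:4](C)[CH2:9][O:5]O`, with the peroxy group on the methylene carbon. In either product C4-C9 drops to a single bond. In both channels the reacting atoms C1, O5, C4 and C9 make a ring of four atoms at the transition state. So the fork is only about which propene carbon takes the oxygen and which takes the vinyl carbon.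

What one would expect before any number. The forecaster reasoned that O5 would keep the electron density as its bond to C1 stretches, so that C1 would act as the electrophilic end. The forecaster argued that C1 should then bond to the unsubstituted propene carbon, so that the positive character would fall on the carbon whose methyl group could stabilise it. It reasoned that the reversed pairing would put that positive character on a primary carbon with no alkyl help. The forecaster expected that channel 1 would have the smaller barrier, and it thought that the margin would stay limited, since a methyl group's help to a partly cationic centre should be real but not great.

Now the saddle points, one picture each. A word on the measure: the bond orders are of Wiberg's kind, in the IAO basis, at B3LYP-D3(BJ)/def2-SVP on the data set's geometries. For the two new bonds of channel 1: C9-C1 has made 66% of its change in bond order at the transition state of channel 1, and C4-O5 has made 40% of its change in bond order. Setting the carbon-carbon bond against the breaking bond: at the transition state of channel 1, C1-O5 is less advanced than C9-C1. For the two bonds to O5: at the transition state of channel 1, C4-O5 and C1-O5 are about equally far along. For the two new bonds of channel 2: C4-C1 has made 60% of its change in bond order at the transition state of channel 2, and C9-O5 has made 49% of its change in bond order. Against the breaking bond there: at the transition state of channel 2, C4-C1 is further along than C1-O5. On where the saddle points sit: the transition state is central in both channels.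

Energies next, with the convention written down once: unless something else is named, an energy here is an electronic energy at B3LYP-D3/TZVP in the gas phase, and a barrier is counted from the separate reactants, each as the data set optimised it on its own. The energies are the RGD1 data set's own, at B3LYP-D3/TZVP; the set assigned each saddle point to its reaction with a trained classifier and reports no path followed from any of them at a DFT level; bond orders and charges are ours, at B3LYP-D3(BJ)/def2-SVP on the data set's geometries. On which barrier is which: the blind forecast that channel 1 would have the lower barrier holds: the barrier in electronic energy at B3LYP-D3/TZVP in the gas phase (above the separate reactants, each as the data set optimised it on its own) on channel 2, 58.2 kcal/mol, is higher than that on channel 1, 55.5 kcal/mol. The calculation gives the difference directly: the barrier in electronic energy at B3LYP-D3/TZVP in the gas phase (above the separate reactants, each as the data set optimised it on its own) of channel 2 lies 2.7 kcal/mol above that of channel 1. On the size of that gap: the blind forecast of 4.0 kcal/mol for the gap by which channel 1 would lie below the other, both barriers taken in electronic energy at B3LYP-D3/TZVP in the gas phase (above the separate reactants, each as the data set optimised it on its own), came out 1.3 kcal/mol too large, which counts as a hit. No winner is named among these channels: the data set holds further channels from this reactant that are not told here.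

What sets the two transition states apart? On what they share: the two channels are about the same in the mean share of their change in bond order that the three forming and breaking bonds have made and the share of its change in bond order that C1-O5 has made, all at the transition state. On how evenly the bonds have changed: the synchronicity at the transition state of channel 1, 0.82, is smaller than that at the transition state of channel 2, 0.89. On the product side: the reaction energy in electronic energy at B3LYP-D3/TZVP in the gas phase (between the molecules of the two sides, each as the data set optimised it on its own) on channel 2, -20.5 kcal/mol, is higher than that on channel 1, -22.9 kcal/mol.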